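What the forecaster could see were the structures, the bonds that change, the level, the medium and the question asked, and what it could not see was any number of the calculation. The reactant is `COC(=O)c1ccc([C:2]([CH2:3][O:6][CH:7]=[CH2:4])=[CH2:5])cc1`. The product is `COC(=O)c1ccc([C:2](=[CH2:3])[CH2:5][CH2:4][CH:7]=[O:6])cc1`. In the reactant, O6 links C3 to the vinyl carbon C7, C7 is doubly bonded to C4, and C2 is doubly bonded to C5. C2 also carries a benzene ring with a methyl ester group in the para position. The atoms C3, C2, C5, C4, C7 and O6 make up the reacting ring of six atoms, and the transition state in question is a boat. C4-C5 forms and O6-C3 breaks. C7-O6 rises to a double bond and C3-C2 rises to a double bond, while C4-C7 drops to a single bond and C2-C5 drops to a single bond. In the product, C2 keeps the benzene ring, a chain through C5 and C4 reaches C7, and O6 is the oxygen of an aldehyde group.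

From these structures the forecaster reasoned that the step would be a concerted sigmatropic shift of the allyl vinyl ether type. The forecaster reasoned that the aryl ring would conjugate with C2-C5 in the reactant and with C2-C3 in the product. It reasoned that this conjugation should neither strongly drive nor strongly resist the shift. The forecaster thought the ester group should make the central carbon slightly more willing to accept radical-like character, and that this should lower the barrier a little. The forecaster expected eclipsing and the loss of a staggered arrangement to place a boat barrier above a chair barrier. The forecaster concluded with one figure for the barrier in free energy. For the geometry, the forecaster expected O6-C3 to be strongly stretched and C4-C5 to be still long. The forecaster assumed that boats would be slightly looser than chairs, and that both distances should therefore be a little elongated. The forecaster judged the transition state to be balanced between reactant and product, and it called the position central.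

The first question is the height of the climb. What follows is free energy (low modes after Grimme, 1 atm) at ωB97M-V/def2-TZVP on geometries from B3LYP-D3(BJ)/def2-SVP in the gas phase wherever nothing else is named, with each barrier counted from the minimum at the reactant end of the path. The shift through the boat transition state costs a 33.9 kcal/mol barrier in free energy (low modes after Grimme, 1 atm) above the minimum at the reactant end of the path at ωB97M-V/def2-TZVP//B3LYP-D3(BJ)/def2-SVP in the gas phase. The blind forecast of 33.0 kcal/mol for the barrier in free energy (low modes after Grimme, 1 atm) above the minimum at the reactant end of the path at ωB97M-V/def2-TZVP//B3LYP-D3(BJ)/def2-SVP in the gas phase lies 0.9 kcal/mol under the calculated value and counts as a hit. The balance of the whole step is a -17.4 kcal/mol reaction energy in free energy (low modes after Grimme, 1 atm) between the minima at the two ends of the path at ωB97M-V/def2-TZVP//B3LYP-D3(BJ)/def2-SVP in the gas phase. The path has a single stage.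

The geometry comes next. The optimised structures give O6-C3 at 1.42 Å at the reactant end of the path, and the saddle point has O6-C3 at 1.94 Å at the transition state. The forecast of 1.97 Å for O6-C3 is 0.03 Å longer than the calculated value and counts as a hit. On the other side of the ring, the product carries C4-C5 at 1.54 Å at the product end of the path, whereas the saddle point has C4-C5 at 2.36 Å at the transition state. The forecast of 2.30 Å for C4-C5 is 0.06 Å shorter than the calculated value and counts as a hit.

Bond orders and charges describe the same saddle point in electronic terms. The charges are IAO charges and the bond orders are of Wiberg's kind, in the IAO basis, at B3LYP-D3(BJ)/def2-SVP. The two bonds in flux across the ring carry a bond order of 0.32 for C4-C5 at the transition state and a bond order of 0.42 for O6-C3. In the vinyl part of the ring stand a bond order of 1.40 for C7-O6 and a bond order of 1.51 for C4-C7. In the allyl part stand a bond order of 1.35 for C3-C2 and a bond order of 1.47 for C2-C5. The oxygen carries -0.33 e on O6 at the reactant end of the path against -0.42 e on O6 at the transition state. The carbon it parts from carries -0.04 e on C3 at the reactant end of the path against -0.12 e on C3 at the transition state. The two vinyl and allyl termini complete the account, with -0.40 e on C4 at the reactant end of the path against -0.33 e on C4 at the transition state. The partner atom has -0.29 e on C5 at the reactant end of the path against -0.22 e on C5 at the transition state.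

The last question is how far the bonds have come. C4-C5 has made 32% of its change in bond order, and O6-C3 has made 56% of its change in bond order. At the transition state, O6-C3 is further along than C4-C5. On average the two forming and breaking bonds stand at 44% of their change in bond order at the transition state, with a synchronicity of 0.73 at the transition state. As to the place of the saddle point on the path, the blind forecast that the transition state would be central holds: the saddle point is central.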